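How much of the new carbon-oxygen bond exists at the top of the climb in this ring closure?

The step as drawn is `C[C:3](=[O:5])[N-:6][N+:1]#[C:2]C(F)(F)F>>C[c:3]1[o:5][c:2](C(F)(F)F)[n:1][n:6]1`.

The step drawn here, read from left to right, is a ring closure of an N-acyl nitrile imine to a 1,3,4-oxadiazole.

Start with the left side. C3 is a carbonyl carbon, double bonded to O5, and it carries a methyl group. C3 is joined to N6, which bears the formal negative charge. N6 is joined to N1, which bears the formal positive charge, and N1 is triple bonded to C2. The trifluoromethyl group sits on C2. The product on the right is a five-membered ring that carries the methyl group and the trifluoromethyl group.

One bond forms: C2-O5 closes the ring. The drawing also asks for changes along the chain. C3-O5 drops to a single bond, N6-C3 rises to a double bond, and C2-N1 goes from triple to double. How wide is the gap between O5 and C2 at the top of the climb, and how far has each of these bonds moved?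

The optimised structure has a C2-O5 distance of 2.30 Å at the transition state, and next to it stands a C2-O5 distance of 1.35 Å at the product end of the path. Charges are IAO charges and bond orders are Wiberg bond orders in the IAO basis, at B3LYP-D3(BJ)/def2-SVP. C2-O5 has covered 17% of the way to its product bond order at the transition state. Around the closing ring, the calculation has C2-N1 with a bond order of 2.18, N1-N6 with a bond order of 1.37 and C3-O5 with a bond order of 1.70. The bond between the nitrogen and the carbonyl carbon stands as N6-C3 with a bond order of 1.13. This is an early transition state. The path runs in one stage.

What happens to the charges on the two reacting atoms on the way up? For the carbon, the calculation has C2 with a charge of -0.04 e at the reactant end of the path and C2 with a charge of 0.06 e at the transition state. The oxygen comes out as O5 with a charge of -0.42 e at the reactant end of the path and O5 with a charge of -0.40 e at the transition state.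

What does the climb cost, and where does the step end? For the energies, the level is ωB97M-V/def2-TZVP//B3LYP-D3(BJ)/def2-SVP in the gas phase and the energies are given in enthalpy, unless something else is named; a barrier is counted from the minimum at the reactant end of the path. The computed climb comes out as a barrier of 5.3 kcal/mol in enthalpy above the minimum at the reactant end of the path at ωB97M-V/def2-TZVP//B3LYP-D3(BJ)/def2-SVP in the gas phase. Past the saddle point comes a -47.0 kcal/mol reaction energy in enthalpy between the minima at the two ends of the path at ωB97M-V/def2-TZVP//B3LYP-D3(BJ)/def2-SVP in the gas phase.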